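What path does the reaction `C[CH2:5][CH2:6][O:8][NH:9]O>>O/[N:9]=[O+:8]\[CH2-:6].C[CH3:5]` take from its reactant end to its product end, how high is its barrier, and where on that path does the transition state lie?

The reactant `C[CH2:5][CH2:6][O:8][NH:9]O` can be read atom by atom. C5 is a methylene group that carries a methyl group and is bonded to C6. C6 is a methylene group bonded to C5 on one side and to O8 on the other. O8 links C6 to N9. N9 bears a hydroxyl group and the hydrogen H9.

The product side holds two fragments. In `[CH2-:6]/[O+:8]=[N:9]\O`, C6 is still attached to O8, N9 keeps its hydroxyl group, and the formal charges are drawn as minus on C6 and plus on O8. In `C[CH3:5]`, C5 holds its methyl group and the former H9. Two bonds break and one forms: C6-C5 breaks, N9-H9 breaks and C5-H9 forms. H9 passes from N9 to C5. These structures leave the energy and the course of the path open.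

Throughout, unless something else is named, an energy here is an electronic energy at B3LYP-D3(BJ)/def2-SVP in the gas phase, and a barrier is counted from the minimum at the reactant end of the path. Charges are IAO charges and bond orders are Wiberg bond orders in the IAO basis.

Take the path from its reactant end and look at C5, C6, N9 and H9: 2% into the stretch of the path in which the bonds change, the electronic energy at B3LYP-D3(BJ)/def2-SVP in the gas phase stands at 32.4 kcal/mol above the minimum at the reactant end of the path; C5-H9 is 1.96 Å long (bond order 0.03), C6-C5 is 1.93 Å long (0.91), N9-H9 is 1.02 Å long (0.87).

C5-H9, C6-C5 and N9-H9 are the three bonds to compare along the stretch. Do they change together or one after the other? Along the path the bonds change in one stage. Bond by bond, C6-C5 is half changed at 49% of the stretch of the path in which the bonds change; C5-H9 is half changed at 52% of that stretch; N9-H9 is half changed at 52% of that stretch.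

Where does the transition state lie? The transition state comes at 55% of that stretch. Judged by how far the bond changes have come, the transition state is late.

How high is the barrier? The calculation gives a barrier in electronic energy above the minimum at the reactant end of the path at B3LYP-D3(BJ)/def2-SVP in the gas phase that comes to 79.5 kcal/mol. Beside it stands a barrier in electronic energy above the minimum at the reactant end of the path at ωB97M-V/def2-TZVP//B3LYP-D3(BJ)/def2-SVP in the gas phase that comes to 84.8 kcal/mol.

Which of the two breaking bonds, C6-C5 or N9-H9, has come further at the transition state? C6-C5 and N9-H9 are about equally far along at the transition state.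

Now look again at C5, C6, N9 and H9: 55% into the stretch of the path in which the bonds change, the electronic energy at B3LYP-D3(BJ)/def2-SVP in the gas phase stands at 79.5 kcal/mol above the minimum at the reactant end of the path; C5-H9 is 1.29 Å long (bond order 0.56), C6-C5 is 2.29 Å long (0.36), N9-H9 is 1.42 Å long (0.37).

At 55% of that stretch the path is not yet at its end: the energy there lies 35.1 kcal/mol above the minimum at the product end of the path. The step has a reaction energy in electronic energy between the minima at the two ends of the path at B3LYP-D3(BJ)/def2-SVP in the gas phase that comes to 44.4 kcal/mol. B3LYP-D3(BJ)/def2-SVP puts this step's reaction energy too low: on the same geometries ωB97M-V/def2-TZVP gives +53.5 kcal/mol.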